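Let us put the reaction on the board: `C/[C:6]([CH3:9])=[CH:7]/[CH:1]=[N:5]/c1ccc(C(F)(F)F)cc1>>C[C:6](=[CH2:9])/[CH:7]=[CH:1]\[NH:5]c1ccc(C(F)(F)F)cc1`. We read off what sits where. N5 carries the 4-(trifluoromethyl)phenyl ring and is double-bonded to C1. C1 joins C7, C7 is double-bonded to C6, and C6 bears two methyl groups, one of them being C9, which holds H9. The other member is `CC(C)=C/C=N/C1CC1`: the same chain, with a cyclopropyl ring on N5. H9 leaves C9 and lands on N5, so H9-C9 breaks and H9-N5 forms. C9-C6 rises to a double bond, C1-N5 drops to a single bond, C7-C1 rises to a double bond and C6-C7 drops to a single bond. The one change between the members stands on N5 itself, an atom that gains a bond.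

What would that change do to the barrier? The forecaster pictured H9 moving with protonic character toward N5. It reasoned that the cyclopropyl group would leave N5 a good partner for the incoming hydrogen. The forecaster expected the trifluoromethyl group to pull electron density from N5 through the ring. It expected the aryl imine to give up conjugation with the carbon-nitrogen double bond on the way to the transition state. The forecaster concluded that the cyclopropyl member would have the lower barrier, and it guessed a figure for the gap.

Barriers are counted from the reactant at its lowest located minimum; unless something else is named they are given in electronic energy, in the gas phase, at ωB97M-V/def2-TZVP//B3LYP-D3(BJ)/def2-SVP. The blind forecast that the cyclopropyl member would have the lower barrier does not hold: the barrier in electronic energy above the reactant at its lowest located minimum at ωB97M-V/def2-TZVP//B3LYP-D3(BJ)/def2-SVP in the gas phase for the cyclopropyl member, 32.4 kcal/mol, is higher than that for the 4-(trifluoromethyl)phenyl member, 29.0 kcal/mol. On the size of the difference, the blind forecast of 2.0 kcal/mol for the gap by which the cyclopropyl member would lie below the other, both barriers taken in electronic energy above the reactant at its lowest located minimum at ωB97M-V/def2-TZVP//B3LYP-D3(BJ)/def2-SVP in the gas phase, came out 5.4 kcal/mol too large. Set side by side, the barrier in electronic energy above the reactant at its lowest located minimum at ωB97M-V/def2-TZVP//B3LYP-D3(BJ)/def2-SVP in the gas phase of the 4-(trifluoromethyl)phenyl member lies 3.4 kcal/mol below that of the cyclopropyl member.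

Now we take the two transition states in turn. The group stands on N5. The next bond to ask about is H9-N5, then H9-C9. A word on terms: by bond order is meant the Wiberg bond order in the IAO basis, by charge the IAO charge, at B3LYP-D3(BJ)/def2-SVP. Reading the two optimised structures side by side, the two members are about the same in the H9-N5 distance, the H9-C9 distance, the charge on H9 and the charge on C9, all at the transition state. We ask how evenly the transfer of H9 runs, and at the transition state of the 4-(trifluoromethyl)phenyl member, H9-C9 and H9-N5 are about equally far along. As for the place of the saddle point on the path, the transition state is central in both members.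

We turn to N5, the atom that carries the change. The calculation has -0.25 e on N5 at the transition state of the 4-(trifluoromethyl)phenyl member, beside -0.27 e on N5 at the transition state of the cyclopropyl member.

Where does the step end? The aryl chain arrives at `C=C(C)/C=C\Nc1ccc(C(F)(F)F)cc1`, the cyclopropyl chain at `C=C(C)/C=C\NC1CC1`. The reaction energy in electronic energy between the separate, relaxed molecules of the two sides at ωB97M-V/def2-TZVP//B3LYP-D3(BJ)/def2-SVP in the gas phase for the cyclopropyl member, 5.8 kcal/mol, is higher than that for the 4-(trifluoromethyl)phenyl member, 2.0 kcal/mol.

Once more we take up the barriers: the barrier in electronic energy above the reactant at its lowest located minimum at B3LYP-D3(BJ)/def2-SVP in the gas phase for the 4-(trifluoromethyl)phenyl member, 25.0 kcal/mol, is lower than that for the cyclopropyl member, 28.6 kcal/mol.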